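Look at what sits on the reacting atoms before you think about anything else. The azide `CC(C)[N:2]=[N+:8]=[N-:9]` has an isopropyl group on N2, a branched carbon directly on the nitrogen. N9 at the other end of the chain carries no group at all, and N8 stands between them. The alkyne `C[C:1]#[C:5]c1ccoc1` has a methyl group on C1 and a furan ring on C5. Either end of the azide chain can bond to either end of the triple bond. What does that give you? A fork with two branches.

Take path 2, drawn here as a reaction: `CC(C)[N:2]=[N+:8]=[N-:9].C[C:1]#[C:5]c1ccoc1>>CC(C)[n:2]1[n:8][n:9][c:1](C)[c:5]1-c1ccoc1`. On this path N2-C5 forms and N9-C1 forms. The product is `C[c:1]1[n:9][n:8][n:2](C(C)C)[c:5]1-c1ccoc1`, a five-membered ring of three nitrogens and two carbons. The furan ring stands on the carbon beside the isopropyl-bearing nitrogen, and the methyl group stands on the carbon beside N9. Now swap the partners and you have path 1, where N2-C1 forms and N9-C5 forms. Its product is `C[c:1]1[c:5](-c2ccoc2)[n:9][n:8][n:2]1C(C)C`, the same ring with the methyl group beside the isopropyl-bearing nitrogen and the furan ring on the carbon beside N9. Which alkyne carbon goes to N2? That is the whole question.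

What would you forecast from the drawing alone? The forecaster reasoned that the isopropyl group would meet the furan ring on path 2 and the methyl group on path 1. It reasoned that a flat ring would be a larger obstacle than a methyl group and that this would raise the transition state of path 2. The forecaster argued that the furan ring would push electron density toward C1. It mistook N2 for the more electrophilic end of the azide and N9 for the more nucleophilic end, when in fact the substituted nitrogen N2 is the nucleophilic end and N9 the electrophilic one. On that mistaken premise, the pairing should match N2 with C1 and N9 with C5. The forecaster expected that both effects would point the same way and that path 1 would have the lower barrier.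

Here the level is ωB97M-V/def2-TZVP//B3LYP-D3(BJ)/def2-SVP in the gas phase, energies are told in electronic energy and a barrier is measured from the separated molecules, save where something else is named. The blind forecast that path 1 would have the lower barrier does not hold: the barrier in electronic energy above the separated molecules at ωB97M-V/def2-TZVP//B3LYP-D3(BJ)/def2-SVP in the gas phase on path 2, 20.1 kcal/mol, and that on path 1, 20.7 kcal/mol, are about the same.

What do the two transition states look like, then? A word on terms comes in here: by bond order is meant the Wiberg bond order in the IAO basis, by charge the IAO charge, at B3LYP-D3(BJ)/def2-SVP. On either path the reacting atoms form a ring of five atoms at the saddle point. Start with path 2, where you watch N2-C5 and N9-C1. N2-C5 at the transition state of path 2, 2.22 Å, is longer than N9-C1, 2.15 Å. And how far has each bond come? N9-C1 and N2-C5 are about equally far along at the transition state of path 2. Turn to path 1, where the bonds to watch are N2-C1 and N9-C5. N2-C1 at the transition state of path 1, 2.20 Å, and N9-C5, 2.21 Å, are about the same. Ask the same question here, and you get this: N9-C5 and N2-C1 are about equally far along at the transition state of path 1. Where do the two saddle points lie along their paths? The transition state is early in both paths.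

Now put the two paths on one energy scale. The barrier in electronic energy above the separated molecules at ωB97M-V/def2-TZVP//B3LYP-D3(BJ)/def2-SVP in the gas phase of path 1 and that of path 2 lie 0.6 kcal/mol apart, which counts as about the same. Path 2 and path 1 lie too close to name a winner. What about the products of the two branches, with their groups placed differently? The reaction energy in electronic energy between the separate, relaxed molecules of the two sides at ωB97M-V/def2-TZVP//B3LYP-D3(BJ)/def2-SVP in the gas phase on path 2, -73.0 kcal/mol, and that on path 1, -73.4 kcal/mol, are about the same.

Now the charges, one end of the fork at a time. At the two ends of the azide, the two paths are about the same in the charge on N2 and the charge on N9, all at the transition state. The alkyne carbons give you something to set side by side. Path 2 has C5 with a charge of -0.05 e at the transition state of path 2 and C1 with a charge of -0.03 e. Path 1 has C5 with a charge of -0.08 e at the transition state of path 1 and C1 with a charge of -0.02 e.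

One last comparison is worth your time: the barrier in electronic energy above the separated molecules at B3LYP-D3(BJ)/def2-SVP in the gas phase on path 2, 14.7 kcal/mol, and that on path 1, 15.0 kcal/mol, are about the same.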